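At the reactant end of the path, before any bond has started to change, two separate molecules are drawn, and the whole step is written as `[CH2:2]=[N+:7]=[N-:1].C[C:5](CO)=[CH2:4]>>C[C@@:5]1(CO)[CH2:2][N:7]=[N:1][CH2:4]1`.

As drawn, from left to right, this step is a 1,3-dipolar cycloaddition of a diazo compound to an alkene.

What is each molecule? The one on the left is diazomethane, a chain of three heavy atoms. C2 carries two hydrogens and is drawn with a double bond to N7, which bears a formal positive charge. N7 is drawn with a double bond to N1, which bears a formal negative charge. The one on the right is the alkene, with its double bond between C5 and C4.

What sits on the reacting atoms? C4 is a methylene end, with two hydrogens. C5 carries no hydrogen: it bears a methyl group and a hydroxymethyl group, and the oxygen of that second group stands one carbon away from C5. The two carbons of the alkene are therefore unlike as drawn. On the other molecule, C2 has only its two hydrogens, and N1 has no substituent.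

Which new bonds appear? There are two. C2-C5 forms, joining the carbon of diazomethane to the substituted carbon of the alkene. N1-C4 forms, joining the end nitrogen to the methylene end.

What becomes of the bonds already present? C2-N7 drops to a single bond, and C5-C4 drops to a single bond. N7-N1 is drawn as a double bond on both sides of the arrow. None of these three is drawn as broken: each pair of atoms stays joined.

What does the product look like? It is one neutral molecule with a ring of five atoms, running C5, C2, N7, N1, C4 and back to C5. The two nitrogens stand next to each other in the ring, joined by a double bond, and the formal charges are gone. C5 is now a ring carbon with four carbon neighbours: C2, C4, the methyl carbon and the carbon of the hydroxymethyl group.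

What shape do the reacting atoms take on the way there? At the saddle point, C2, N7, N1, C4 and C5 form a ring of five atoms.

How far a bond has come means the share that it has made of its change in Wiberg bond order between the path's two ends; energies are electronic, at B3LYP-D3(BJ)/def2-SVP, in the gas phase, counted from the complex of the two partners. 19.9 kcal/mol up to the saddle point, -26.5 kcal/mol from end to end of the path. At the saddle point C2-C5 measures 2.23 Å (bond order 0.34) and N1-C4 measures 2.31 Å (bond order 0.30). The 657 steps of its class, computed alike, have a median of 34% for how far the two forming bonds have come at the saddle point, and eight of ten lie between 27% and 39%; here it is 33% on the mean: this step lies inside that span. Of these steps the half with a reaction energy of -23.3 kcal/mol or under has its saddle points at a median of 32%, the other half at 37%: in this class the bonds have come less far at the saddle points of the more downhill steps; this step is of the more downhill half. The 87 classes computed alike, cut in three by their median reaction energies: in the most downhill third (-107.9 kcal/mol to -31.5 kcal/mol) the classes' saddle points lie at a median of 27%, in the middle third at 39%, in the third at the uphill end (-9.5 kcal/mol to +39.7 kcal/mol) at 51%; this step's class, at -23.3 kcal/mol, is of the middle third; for related steps textbooks know this direction, the more downhill the earlier the saddle point, as the Hammond postulate. In this step's class the bonds have come within 7 points of the class's median in eight of ten or more of the steps: so much to allow for on a next step of the class; less far the more downhill that next step is. For steps of this kind the more reliable ωB97M-V/def2-TZVP puts the reaction energy about 8 kcal/mol lower than B3LYP-D3(BJ)/def2-SVP does, which would make it about -34 kcal/mol for this step. At ωB97M-V/def2-TZVP the median reaction energy for this step's class would be about -31 kcal/mol in place of -23.3 kcal/mol.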